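`CC/[N:7]=[C:6](\C)[O:3][C:5](=O)c1ccc(Cl)cc1`

A: N7 carries an ethyl group and is double-bonded to C6. C6 bears a methyl group and O3, and O3 is bonded to C5, a carbonyl carbon that bears a chlorophenyl ring.

B: What changes among those atoms?

A: The step, from left to right: `CC/[N:7]=[C:6](\C)[O:3][C:5](=O)c1ccc(Cl)cc1>>CC[N:7]([C:6](C)=[O:3])[C:5](=O)c1ccc(Cl)cc1`. N7-C5 forms and O3-C5 breaks. C6-O3 rises to a double bond, and C6-N7 drops to a single bond.

B: Does it have a name?

A: The step drawn here, read from left to right, is a Mumm rearrangement.

B: What would one expect from the structures alone?

A: The forecaster pictured N7, C6, O3 and C5 all bonded at once in a tight cycle. It judged that cycle to be the main cost. It reasoned that N7 should be a reasonably good nucleophile. The forecaster thought the chlorine would sharpen C5 as an electrophile. It argued that O3 would be stabilised by gaining double-bond character toward C6. The forecaster assumed a poor approach angle on the carbonyl all the same. It expected a barrier above that of an acyl transfer free of such a cycle.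

B: And the balance between the two ends?

A: The forecaster reasoned that nitrogen would donate into a carbonyl more effectively than oxygen. It concluded that two carbonyl groups sharing one nitrogen should make the product the favoured end.

B: How high is the saddle point, then?

A: The level is ωB97M-V/def2-TZVP//B3LYP-D3(BJ)/def2-SVP in the gas phase, the energies are given in electronic energy and a barrier is counted from the reactant at its lowest located minimum, unless something else is named. The saddle point stands at a 21.4 kcal/mol barrier in electronic energy above the reactant at its lowest located minimum at ωB97M-V/def2-TZVP//B3LYP-D3(BJ)/def2-SVP in the gas phase. The blind forecast of 28.0 kcal/mol for the barrier in electronic energy above the reactant at its lowest located minimum at ωB97M-V/def2-TZVP//B3LYP-D3(BJ)/def2-SVP in the gas phase proved 6.6 kcal/mol too high.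

B: What about the minimum at the reactant end of the path as a starting point?

A: That starting point gives an 18.9 kcal/mol barrier in electronic energy above the minimum at the reactant end of the path at ωB97M-V/def2-TZVP//B3LYP-D3(BJ)/def2-SVP in the gas phase.

B: Do other levels on the same structures give another value?

A: One set of structures, the saddle point and the minima on both sides as optimised at B3LYP-D3(BJ)/def2-SVP, gives a barrier in electronic energy above the reactant at its lowest located minimum in the gas phase of 20.5 kcal/mol at B3LYP-D3(BJ)/def2-SVP, 24.4 kcal/mol at M06-2X/def2-TZVP, 21.0 kcal/mol at ωB97X-D/def2-TZVP and 21.4 kcal/mol at ωB97M-V/def2-TZVP.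

B: How large is each shift from the level of the geometries?

A: In electronic energy in the gas phase, the change from B3LYP-D3(BJ)/def2-SVP to M06-2X/def2-TZVP//B3LYP-D3(BJ)/def2-SVP raises the barrier, counted from the reactant at its lowest located minimum, by 3.9 kcal/mol. For the other comparison, in electronic energy in the gas phase, the change from B3LYP-D3(BJ)/def2-SVP to ωB97X-D/def2-TZVP//B3LYP-D3(BJ)/def2-SVP moves the barrier, counted from the reactant at its lowest located minimum, by 0.5 kcal/mol: the two values count as about the same.

B: Where does the step lead?

A: The calculation gives a reaction energy that comes to -14.6 kcal/mol in electronic energy between the minima at the two ends of the path at ωB97M-V/def2-TZVP//B3LYP-D3(BJ)/def2-SVP in the gas phase. The path also shows a reaction energy that comes to -16.1 kcal/mol in electronic energy between the minima at the two ends of the path at B3LYP-D3(BJ)/def2-SVP in the gas phase. Another count shows a reaction energy that comes to -14.0 kcal/mol in electronic energy between the reactant and the product, each at its lowest located minimum at ωB97M-V/def2-TZVP//B3LYP-D3(BJ)/def2-SVP in the gas phase. The blind forecast of -13.0 kcal/mol for the reaction energy in electronic energy between the reactant and the product, each at its lowest located minimum at ωB97M-V/def2-TZVP//B3LYP-D3(BJ)/def2-SVP in the gas phase proved 1.0 kcal/mol too high, which counts as a hit.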